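`FC(F)(F)c1cccc([CH2:3][OH:1])c1.FC[CH:7]=[O:8]`

Four bonds matter in this step: H3-C7 and H1-O8 have to be made, H3-C3 and O1-H1 have to be broken. The reaction as drawn is `FC(F)(F)c1cccc([CH2:3][OH:1])c1.FC[CH:7]=[O:8]>>FC(F)(F)c1cccc([CH:3]=[O:1])c1.FC[CH2:7][OH:8]`. The step drawn here, read from left to right, is an uncatalysed transfer of two hydrogens from an alcohol to a carbonyl group.

On the left stands the alcohol `[OH:1][CH2:3]c1cccc(C(F)(F)F)c1`, a benzene ring with the trifluoromethyl group on one carbon and C3 on another. C3 carries O1 and H3, and O1 carries H1. The partner is the aldehyde `[O:8]=[CH:7]CF`, in which C7 is double-bonded to O8 and joined to a carbon bearing one fluorine. Only these two molecules are in the drawing: one hands over two hydrogens and the other takes them up. The drawing ends with the aldehyde `[O:1]=[CH:3]c1cccc(C(F)(F)F)c1` and the alcohol `[OH:8][CH2:7]CF`. On the right, the former H3 is bonded to C7 and the former H1 to O8. C3-O1 rises to a double bond, and C7-O8 drops to a single bond. H3 moves from carbon to carbon, H1 from oxygen to oxygen.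

Open here are the place of the transition state and the way the bonds change against one another. What follows is electronic energy at B3LYP-D3(BJ)/def2-SVP in the gas phase, with each barrier counted from the complex of the two partners, wherever nothing else is named. Bond orders are Wiberg bond orders in the IAO basis and charges are IAO charges.

Watch H3 and H1 and the four bonds they share. At 26% of the stretch of the path in which the bonds change, the electronic energy at B3LYP-D3(BJ)/def2-SVP in the gas phase is 16.4 kcal/mol above the complex of the two partners, with H3-C7 at 1.69 Å (bond order 0.11), H1-O8 at 1.52 Å (0.15), H3-C3 at 1.13 Å (0.81), O1-H1 at 0.99 Å (0.72).

Where does the transition state lie? The transition state is reached at 48% of the stretch of the path in which the bonds change. How high is it? The step has to clear a 27.1 kcal/mol barrier above the complex of the two partners, in electronic energy at B3LYP-D3(BJ)/def2-SVP in the gas phase. Beside that number stands a 32.7 kcal/mol barrier above the complex of the two partners, in electronic energy at ωB97M-V/def2-TZVP//B3LYP-D3(BJ)/def2-SVP in the gas phase. How far have the four bonds come there? At the transition state the four forming and breaking bonds stand, on average, at 47% of their change in bond order; under 40% counts as early and over 60% as late, so it is central; the per cent of the stretch measures something else, the place on the way.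

Do H3-C3 and O1-H1 change together or one after the other? Along the path H3-C3 and O1-H1 change together. Along the path the bonds change in one stage. Where on the stretch do these two breaking bonds reach the middle of their change? H3-C3 reaches half of its change at 47% of the stretch of the path in which the bonds change, and O1-H1 reaches half of its change at 50% of that stretch. And the two forming bonds? H3-C7 reaches half of its change at 48% of that stretch, and H1-O8 reaches half of its change at 49% of that stretch. How do the two bonds on H1 stand at the transition state, and the two on H3? At the transition state, H1-O8 and O1-H1 are about equally far along, and at the transition state, H3-C3 and H3-C7 are about equally far along.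

Now go on along the path and look at C3 and C7, where H3 has to change partners, and at O1 and O8 for H1. At 73% of the stretch of the path in which the bonds change, the electronic energy at B3LYP-D3(BJ)/def2-SVP in the gas phase is 11.4 kcal/mol above the complex of the two partners, with H3-C7 at 1.11 Å (bond order 0.84), H1-O8 at 0.98 Å (0.72), H3-C3 at 1.74 Å (0.09), O1-H1 at 1.51 Å (0.15). At 73% of that stretch the path is not yet at its end: the energy there lies 13.8 kcal/mol above the minimum at the product end of the path. The calculation gives a reaction energy that comes to -2.4 kcal/mol between the minima at the two ends of the path, in electronic energy at B3LYP-D3(BJ)/def2-SVP in the gas phase.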